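Note to self, reading the groups at the reacting atoms straight off the drawing: `Br[C:2]#[N+:9][O-:6].O=C[C:8](F)=[CH2:3]>>O=C[C@:8]1(F)[O:6][N:9]=[C:2](Br)[CH2:3]1`. The step drawn here, read from left to right, is a 1,3-dipolar cycloaddition of a nitrile oxide to an alkene.

The nitrile oxide `Br[C:2]#[N+:9][O-:6]` is a chain of three heavy atoms with a bromine on one end. C2 bears the bromine and is triple-bonded to N9, N9 carries the formal plus charge, and O6, bonded to N9, carries the formal minus charge. The alkene `O=C[C:8](F)=[CH2:3]` has its carbon-carbon double bond between C3 and C8. C3 is a plain methylene end with two hydrogens on it. C8 is the substituted end and bears a fluorine and a formyl group. The carbon of that formyl group sits directly on a reacting atom, and its oxygen stands one atom out and takes no part in the bond changes.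

Each end of the nitrile oxide pairs with one end of the alkene. The C2-C3 bond forms, joining the bromine-bearing carbon to the methylene end. The O6-C8 bond forms, joining the oxygen to the carbon with the fluorine and the formyl group. C2-N9 drops to a double bond and C3-C8 drops to a single bond. O6-N9 is drawn single on both sides, and the formal charges on N9 and O6 are gone. What is new in `O=C[C@:8]1(F)[O:6][N:9]=[C:2](Br)[CH2:3]1` is a five-membered ring closed by those two new bonds, with O6 and N9 adjacent in it. C2 keeps the bromine, C3 its two hydrogens, and C8, still with fluorine and formyl group, is a stereocentre drawn in one configuration.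

Electronic energies in the gas phase, barriers from the separated molecules; both levels on geometries from B3LYP-D3(BJ)/def2-SVP. From B3LYP-D3(BJ)/def2-SVP to B3LYP-D3(BJ)/def2-TZVP this step's barrier goes from 2.7 kcal/mol to 4.9 kcal/mol: by +2.2 kcal/mol. Among the 1,453 steps of its class computed alike the median move is +2.9 kcal/mol; between +2.1 kcal/mol and +4.0 kcal/mol lie eight of ten: this step lies inside that span. A next step of this class computed alike: its barrier at B3LYP-D3(BJ)/def2-SVP plus the class's median, give or take 1.1 kcal/mol, is what to expect at B3LYP-D3(BJ)/def2-TZVP: it held in eight of ten or more of these steps. For this step the sum is 5.6 kcal/mol and the barrier at B3LYP-D3(BJ)/def2-TZVP 4.9 kcal/mol: 0.7 kcal/mol apart, within the allowance.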